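Look at the drawing with me: `CN[CH2:1][OH:3]>>CN[CH:1]=[O:3].[H][H]`. What sits on the reacting atoms? C1 carries the nitrogen of a methylamino group, the hydrogen H1 and one further hydrogen, and O3 is a hydroxyl oxygen that bears H3 and is joined to C1. In this step a hydrogen-hydrogen bond forms, a carbon-hydrogen bond breaks, a hydrogen-oxygen bond breaks and a carbon-oxygen single bond becomes a double bond; the steps of its class, steps that start from one molecule, taken from two public data sets and computed anew, all share this pattern of bonds between the same elements. Membership goes by the changing bonds and by which of them share an atom, not by what else the molecule bears; the largest member has 9 non-hydrogen atoms.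

What do you have at the start? One small molecule, `CN[CH2:1][OH:3]`, a hemiaminal: a single carbon holds both the nitrogen and the hydroxyl group, and that nitrogen bears a methyl group and a hydrogen of its own. Which hydrogens are involved? H1 stands on carbon and H3 on oxygen, and carbon and oxygen are directly bonded to each other. C1-H1 breaks, O3-H3 breaks, the new bond H3-H1 forms, and C1-O3 rises to a double bond. At the saddle point the reacting atoms C1, H1, H3 and O3 form a ring of four atoms. And what comes out? Two molecules: dihydrogen, `[H][H]`, and `CN[CH:1]=[O:3]`, a formamide with a methyl group on its nitrogen, in which C1 now bears a carbonyl oxygen, that nitrogen and one hydrogen.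

The geometries come from B3LYP-D3(BJ)/def2-SVP; the barriers, electronic energies in the gas phase, count from the minimum at the reactant end of the path. 64.4 kcal/mol at B3LYP-D3(BJ)/def2-SVP, 69.8 kcal/mol at ωB97M-V/def2-TZVP: this step's barrier moves by +5.4 kcal/mol between the two. Among the 106 steps of its class computed alike the median move is +2.6 kcal/mol; between +1.9 kcal/mol and +5.4 kcal/mol lie eight of ten: this step lies at the upper edge of that span. The class moves by +2.6 kcal/mol in the median, by less than its allowance; on a single step the median may help or not; for a next step computed alike expect the barrier at ωB97M-V/def2-TZVP within 2.8 kcal/mol of its barrier at B3LYP-D3(BJ)/def2-SVP plus the class's median: the sum lay that near in eight of ten or more of the steps counted. If nothing is added, this step's barrier at B3LYP-D3(BJ)/def2-SVP is 5.4 kcal/mol off the one at ωB97M-V/def2-TZVP; once the median is added the distance is 2.8 kcal/mol (the sum: 67.0 kcal/mol): within the allowance. This step is itself among the 106 steps counted.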